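`CC(=O)[C:4](/[CH:2]=[N:1]/C)=[C:3](\C)[CH3:8]`

H8-N1 has to form and H8-C8 has to break. Trust nothing yet beyond the drawing, and take that drawing in full: `CC(=O)[C:4](/[CH:2]=[N:1]/C)=[C:3](\C)[CH3:8]>>CC(=O)/[C:4](=[CH:2]/[NH:1]C)[C:3](C)=[CH2:8]`.

As drawn, from left to right, this step is a [1,5] sigmatropic shift of hydrogen from a methyl group, cis to the imine carbon and facing the lone pair of nitrogen, to the nitrogen of a 1-azadiene, giving a dienamine.

Now check the labels one by one. C8 is the carbon of a methyl group on C3, and H8 is one of its hydrogens. C3 carries a second methyl group as well, and that one stays untouched in the drawing. C3 is double-bonded to C4. C4 is joined to C2 and bears an acetyl group, whose carbon-oxygen double bond is drawn alike on both sides. C2 is double-bonded to N1, and N1 bears a methyl group of its own. Walk the chain: C8, C3, C4, C2, N1, five atoms, with H8 at one end of it in the reactant and at the other end in the product. Compare the right-hand side of the drawing: C8-C3 rises to a double bond and C4-C2 rises to a double bond, while C3-C4 drops to a single bond and C2-N1 drops to a single bond.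

A sceptic wants to know what each claim rests on. The terms come in here: unless something else is named, barriers are counted from the minimum at the reactant end of the path and given in electronic energy, in the gas phase, at B3LYP-D3(BJ)/def2-SVP, and the charges are IAO charges and the bond orders are of Wiberg's kind, in the IAO basis.

Begin with H8. How far does it stand from N1, and how long is H8-C8, at a point close to the reactant end? 7% into the stretch of the path in which the bonds change, the electronic energy at B3LYP-D3(BJ)/def2-SVP in the gas phase stands at 6.9 kcal/mol above the minimum at the reactant end of the path; H8-N1 is 1.94 Å long (bond order 0.06), H8-C8 is 1.11 Å long (0.87).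

Now turn to the top of the climb. Where does the transition state lie? The transition state comes at 49% of the stretch of the path in which the bonds change. And by the bond orders of H8-N1 and H8-C8, how does it rate? Early or late is judged here by the bond orders: on average the two forming and breaking bonds have come 49% of their way at the transition state (early under 40%, late over 60%), which makes it central; the place on the way, in per cent of the stretch, is a second measure. What do those two bonds look like at that point, then? 49% into the stretch of the path in which the bonds change, the electronic energy at B3LYP-D3(BJ)/def2-SVP in the gas phase stands at 18.2 kcal/mol above the minimum at the reactant end of the path; H8-N1 is 1.35 Å long (bond order 0.42), H8-C8 is 1.37 Å long (0.46).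

How high is the barrier, counted at both levels? The computed answer is an 18.2 kcal/mol barrier above the minimum at the reactant end of the path, in electronic energy at B3LYP-D3(BJ)/def2-SVP in the gas phase, set beside a 23.6 kcal/mol barrier above the minimum at the reactant end of the path, in electronic energy at ωB97M-V/def2-TZVP//B3LYP-D3(BJ)/def2-SVP in the gas phase. Along the path the bonds change in one stage.

One thing remains to be checked: H8 itself. Past the top, how long are H8-N1 and H8-C8 at the last point worth checking? 98% into the stretch of the path in which the bonds change, the electronic energy at B3LYP-D3(BJ)/def2-SVP in the gas phase stands at 0.4 kcal/mol above the minimum at the reactant end of the path; H8-N1 is 1.02 Å long (bond order 0.83), H8-C8 is 1.94 Å long (0.05). From the point at 98% of that stretch the energy has 6.8 kcal/mol yet to fall to the minimum at the product end of the path. The calculation gives a -6.4 kcal/mol reaction energy between the minima at the two ends of the path, in electronic energy at B3LYP-D3(BJ)/def2-SVP in the gas phase.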